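The forecaster thought first that neither reactant looked strongly activated. The reaction as drawn is `C(c1ncn(-c2cc(ncn2)NC(NCC)=S)c1)N(C(C)=O)C[C:6]#[CH:3].c1(ccc(F)cc1)C[N:2]=[N+:7]=[N-:9]>>C(NC(=S)Nc1cc(-n2cc(nc2)CN(C[c:6]2[cH:3][n:2](Cc3ccc(F)cc3)[n:7][n:9]2)C(C)=O)ncn1)C`. In kind, the step is a cycloaddition of an azide to a terminal alkyne that gives the 1,4-triazole.

In the substrate, C3 is the terminal alkyne carbon and carries the hydrogen, while C6 is the internal alkyne carbon and carries the methylene group joined to the amide nitrogen. In the fluorobenzyl azide, N2 carries the benzyl group, N7 is the central nitrogen and N9 is the terminal one. C3-N2 and C6-N9 are the new bonds, and in the product C3, C6, N2, N7 and N9 make up the triazole ring.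

The forecaster reasoned that the alkyne had only a mildly electron-withdrawing propargylic amide. It reasoned that the remote fluorine on the benzyl group had little electronic influence. The barrier should therefore be close to that of a simple alkyl azide with a simple alkyne. The main cost should be the bending of the azide and the alkyne away from linearity. The forecaster argued that contacts between the two large molecules would stabilise the reactants. Only some of these contacts should remain at the transition state, so the barrier should sit slightly above the value for separated reactants.

For the two new bonds, the forecaster argued that the terminal nitrogen N9 could approach closely. C6-N9 should therefore be the shorter forming bond despite the substituent on C6. The forecaster reasoned that N2 had to rehybridise and bore the benzyl group, so C3-N2 should be the longer of the two.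

OrbMol v2 (a neural network potential) provided both geometries and energies. The potential imitates ωB97M-V with def2-TZVPD. A small network trained on related steps at the potential's target DFT level corrected both geometries and energies. Barriers are counted from the complex of the two partners, as gas-phase electronic energy. For the overall step the calculation yields an energy change of -72.6 kcal/mol, from one end of the path to the other. The forward step comes with a 24.6 kcal/mol barrier. The blind forecast of 22.5 kcal/mol for the barrier ended up 2.1 kcal/mol too low. The barrier is counted from a single conformer and arrangement of the partners, and a lower one may exist.

Next come the bonds of the saddle point. GFN2-xTB gave both the charges and the Wiberg bond orders. The two forming bonds show C3-N2 with a bond order of 0.28 in the transition state and C6-N9 with a bond order of 0.27. The bonds of the alkyne and the azide appear as C3-C6 with a bond order of 2.57, N2-N7 with a bond order of 1.44 and N7-N9 with a bond order of 2.11.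

The finished ring has a C3-N2 distance of 1.35 Å at the product end of the path and C6-N9 measuring 1.36 Å at the end of the path. Turning to the saddle point, the optimised structure has C3-N2 measuring 2.10 Å in the transition state. The forecast of 2.20 Å for C3-N2 proved 0.10 Å too long. For the other forming bond, C6-N9 at the saddle point, 2.15 Å, is longer than C3-N2, 2.10 Å. The blind guess of 2.04 Å for C6-N9 at the transition state lay 0.11 Å too short.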